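`F[C:9](=[CH2:3])[CH:7]=[O:4].C1[CH:2]=[CH:6]1`

The ring in which the bonds change at the saddle point has six atoms: C3, C9, C7 and O4 from `F[C:9](=[CH2:3])[CH:7]=[O:4]`, and C6 and C2 from `C1[CH:2]=[CH:6]1`. In the enal, C3 is the methylene end, C9 bears the fluorine, and C7 and O4 make up the aldehyde group. In the second molecule, C2 and C6 are the two doubly bonded carbons of a three-membered ring.

What must change to reach `F[C:9]1=[CH:7][O:4][C@@H:6]2C[C@@H:2]2[CH2:3]1`? C3-C2 forms and O4-C6 forms. C3-C9 drops to a single bond, C7-O4 drops to a single bond, C2-C6 drops to a single bond, and C9-C7 rises to a double bond. The three-membered ring stays intact and ends up fused to the new oxygen-containing ring. The transition state that was located is the exo one.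

How high is the saddle point above the two molecules, and does the answer depend on the level at which the energy is evaluated? A convention comes before any energy: the level is B3LYP-D3(BJ)/def2-SVP in the gas phase and the energies are given in electronic energy, unless something else is named; a barrier is counted from the separated molecules. The saddle point and the minima on both sides were optimised at that level, and each of the other levels is a single point on those structures.

What barrier does the geometry's own level give? The calculation finds a barrier of 10.1 kcal/mol in electronic energy above the separated molecules at B3LYP-D3(BJ)/def2-SVP in the gas phase.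

What do the other levels give? The climb comes out as a barrier of 9.4 kcal/mol in electronic energy above the separated molecules at B3LYP-D3(BJ)/6-31G(d)//B3LYP-D3(BJ)/def2-SVP in the gas phase. Next stands a barrier of 12.8 kcal/mol in electronic energy above the separated molecules at B3LYP-D3(BJ)/def2-TZVP//B3LYP-D3(BJ)/def2-SVP in the gas phase. Then comes a barrier of 16.6 kcal/mol in electronic energy above the separated molecules at M06-2X/def2-TZVP//B3LYP-D3(BJ)/def2-SVP in the gas phase. The remaining level yields a barrier of 17.1 kcal/mol in electronic energy above the separated molecules at ωB97M-V/def2-TZVP//B3LYP-D3(BJ)/def2-SVP in the gas phase.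

What is the energy of the product side relative to the starting side? The geometry's own level has a reaction energy of -55.6 kcal/mol in electronic energy between the separate, relaxed molecules of the two sides at B3LYP-D3(BJ)/def2-SVP in the gas phase. In the same order of levels as above, the single points give a reaction energy of -55.2 kcal/mol in electronic energy between the separate, relaxed molecules of the two sides at B3LYP-D3(BJ)/6-31G(d)//B3LYP-D3(BJ)/def2-SVP in the gas phase and a reaction energy of -49.3 kcal/mol in electronic energy between the separate, relaxed molecules of the two sides at B3LYP-D3(BJ)/def2-TZVP//B3LYP-D3(BJ)/def2-SVP in the gas phase. The other two entries are a reaction energy of -54.8 kcal/mol in electronic energy between the separate, relaxed molecules of the two sides at M06-2X/def2-TZVP//B3LYP-D3(BJ)/def2-SVP in the gas phase and a reaction energy of -54.4 kcal/mol in electronic energy between the separate, relaxed molecules of the two sides at ωB97M-V/def2-TZVP//B3LYP-D3(BJ)/def2-SVP in the gas phase.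

How does each barrier stand against that of the geometry's own level? Set against B3LYP-D3(BJ)/def2-SVP, B3LYP-D3(BJ)/6-31G(d)//B3LYP-D3(BJ)/def2-SVP moves the barrier, counted from the separated molecules, by 0.6 kcal/mol, which counts as about the same, both in electronic energy in the gas phase. Set against B3LYP-D3(BJ)/def2-SVP, B3LYP-D3(BJ)/def2-TZVP//B3LYP-D3(BJ)/def2-SVP raises the barrier, counted from the separated molecules, by 2.7 kcal/mol, both in electronic energy in the gas phase. Set against B3LYP-D3(BJ)/def2-SVP, M06-2X/def2-TZVP//B3LYP-D3(BJ)/def2-SVP raises the barrier, counted from the separated molecules, by 6.5 kcal/mol, both in electronic energy in the gas phase. Set against B3LYP-D3(BJ)/def2-SVP, ωB97M-V/def2-TZVP//B3LYP-D3(BJ)/def2-SVP raises the barrier, counted from the separated molecules, by 7.0 kcal/mol, both in electronic energy in the gas phase.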